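In `C[CH:9]=[N+:6]=[N-:2].C/[N:5]=[CH:4]/CC(F)F>>C[C@H:9]1[N:6]=[N:2][N:5](C)[C@@H:4]1CC(F)F`, a methyl group and one hydrogen sit on the diazo carbon C9, and the imine carries a methyl group on N5 and, on C4, one hydrogen and a methylene group that ends in a difluoromethyl group. The step drawn here, read from left to right, is a 1,3-dipolar cycloaddition of a diazo compound to an imine. The diazo unit runs from C9 through N6 to N2, drawn with a formal positive charge on the central N6 and a formal negative charge on the terminal N2. Two bonds form: C9-C4 joins the carbon of the diazo unit to the imine carbon, and N2-N5 joins the terminal nitrogen to the imine nitrogen. C9-N6 drops to a single bond, and C4-N5 drops to a single bond. New in the product `C[C@H:9]1[N:6]=[N:2][N:5](C)[C@@H:4]1CC(F)F` is a five-membered ring, in which N5 now bears three single bonds, to C4, N2 and its methyl group, while C9 and C4 are ring carbons that each bear one hydrogen and their original side group. Both barriers are electronic energies in the gas phase, counted from the separated molecules, on geometries from B3LYP-D3(BJ)/def2-SVP. +3.6 kcal/mol: by so much this step's barrier moves from B3LYP-D3(BJ)/def2-SVP, 11.2 kcal/mol, to B3LYP-D3(BJ)/def2-TZVP, 14.8 kcal/mol. In its class, 67 steps computed alike, the same change comes to +3.3 kcal/mol in the median and to between +2.3 kcal/mol and +4.8 kcal/mol in eight of ten: this step lies inside that span. What carries over to a next step computed alike is the barrier at B3LYP-D3(BJ)/def2-SVP plus the class's median, with an allowance of 1.5 kcal/mol, as an estimate of the barrier at B3LYP-D3(BJ)/def2-TZVP: of the steps counted, eight of ten or more bear that out. Taken as it is, this step's barrier at B3LYP-D3(BJ)/def2-SVP misses the one at B3LYP-D3(BJ)/def2-TZVP by 3.6 kcal/mol; with the median added the sum reads 14.5 kcal/mol and misses by 0.3 kcal/mol: within the allowance. This step is itself among the 67 steps counted.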